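In `COC(=O)C[C:6]1=[C:5](C)[CH2:1][N:9]=[N:3][CH2:7]1>>COC(=O)C[C:6]([C:5](C)=[CH2:1])=[CH2:7].[N:9]#[N:3]`, the bonds C1-N9 and C7-N3 have to break: what do they leave on each side of the arrow?

The step drawn here, read from left to right, is a retro-Diels-Alder loss of dinitrogen from a 3,6-dihydropyridazine to a diene.

The left side is one molecule, a six-membered ring that runs C1, N9, N3, C7, C6, C5 and closes back on C1. Within that ring, N3 and N9 are joined by a double bond, and so are C5 and C6; the other ring bonds are single. C1 and C7 are methylene carbons, each bearing two hydrogens and each bound to one nitrogen. C5 bears a methyl group. C6 bears a side chain: one methylene carbon, then the ester group, a methyl ester.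

The right side holds two separate molecules, and no pair of atoms that was unconnected on the left is joined there. One molecule is dinitrogen, made of N3 and N9 alone, where N3-N9 rises to a triple bond. The other is the open-chain diene `[CH2:1]=[C:5](C)[C:6](=[CH2:7])CC(=O)OC`, in which C1-C5 rises to a double bond and C6-C7 rises to a double bond, while C5-C6 drops to a single bond. C1 and C7 are the two methylene ends of that diene, and C5 and C6 are its inner carbons.

Each reaction energy is taken between the separate, relaxed molecules of the two sides; electronic energies in the gas phase are used throughout; the geometries come from B3LYP-D3(BJ)/def2-SVP and stay the same at both levels. From B3LYP/def2-SVP to B3LYP-D3(BJ)/def2-SVP this step's reaction energy goes from -32.4 kcal/mol to -29.5 kcal/mol, a shift of +2.9 kcal/mol. Over 345 counted steps of this class, the median shift is +3.9 kcal/mol and eight of ten fall between +3.3 kcal/mol and +5.6 kcal/mol; this step, one of those counted, lies under that span. For a further step of this class, its reaction energy at B3LYP/def2-SVP plus 3.9 kcal/mol stands for the one at B3LYP-D3(BJ)/def2-SVP; the margin is 1.7 kcal/mol (how far the span above reaches from its median); what the margin covers is the shift's spread among the counted steps, not the error of either level. On this step: -32.4 kcal/mol plus 3.9 kcal/mol gives -28.5 kcal/mol; at B3LYP-D3(BJ)/def2-SVP the calculation gives -29.5 kcal/mol, a gap of 1.0 kcal/mol, inside the margin; since the margin is the span's longer side, a step beyond the end nearer the median can still lie inside it. This step's reaction energy is better taken from ωB97M-V/def2-TZVP, which on the same geometries gives -35.2 kcal/mol.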